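The ring of atoms in which the bonds change belongs to this step, `C/[N+:1]([O-:3])=[CH:8]/c1ccccc1Cl.FC(F)(F)[C:9]#[CH:6]>>C[N:1]1[O:3][C:9](C(F)(F)F)=[CH:6][C@H:8]1c1ccccc1Cl`, and at the saddle point it holds five atoms: N1, O3, C9, C6 and C8. The step drawn here, read from left to right, is a 1,3-dipolar cycloaddition of a nitrone to an alkyne.

What the drawn structures establish is connectivity and formal charge, and this account stays with those. The nitrone supplies three of the ring atoms in a row: O3 is bonded to N1, and N1 is joined to C8 by a double bond. N1 bears a methyl group and the formal positive charge. O3 bears the formal negative charge and no substituent. C8 bears one hydrogen and an ortho-chlorophenyl group, whose chlorine stands on the aromatic carbon next to the one attached to C8.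

The alkyne supplies the other two ring atoms, C9 and C6, joined by a triple bond. Its two ends differ as drawn: C6 is a terminal carbon with one hydrogen, and C9 bears a trifluoromethyl group.

The reaction as drawn pairs these ends in one specific way, C8 with the hydrogen-bearing C6, and O3 with the trifluoromethyl-bearing C9. Two bonds form, C8-C6 and O3-C9. In the same step C8-N1 drops to a single bond and C6-C9 drops to a double bond.

The product holds a new five-membered ring, closed by those two new bonds, with its one double bond between C9 and C6. N1 and O3 carry no formal charge in it, and C8, now bonded to four different neighbours, is drawn as a stereocentre.

In this class two molecules meet at the saddle point; level, geometries and harmonic frequencies: B3LYP-D3(BJ)/def2-SVP; ideal gases, 298.15 K, 1 atm each; barriers count from the separated molecules. From electronic to Gibbs free energy a barrier adds three changes: zero-point energy, thermal enthalpy, and entropy times minus the temperature. In electronic energy 6.1 kcal/mol, in free energy 18.9 kcal/mol: this reaction's correction comes to +12.8 kcal/mol. The entropy term alone comes to +12.5 kcal/mol: at the saddle point two molecules move as one unit, and free motion has turned into vibration. Four in five of 201 counted reactions of the class show a correction from +12.0 kcal/mol to +14.2 kcal/mol, median +13.1 kcal/mol; here it lies inside that range. A margin of 1.1 kcal/mol around the electronic barrier plus 13.1 kcal/mol took in at least four in five of these reactions: keep it for a further reaction. Here: 6.1 kcal/mol plus 13.1 kcal/mol makes 19.2 kcal/mol, against 18.9 kcal/mol computed: 0.3 kcal/mol apart, inside the margin.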